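A: Start with the drawn reactant, `[H]/N=[C:7](/C)[O:8]/[C:6](O)=[NH+:4]\[CH2-:1]`. C1 is a methylene carbon that carries a formal negative charge, and it is bonded to N4, which carries the formal positive charge and one hydrogen. N4 is double-bonded to C6. C6 also holds a hydroxyl group and the bridging oxygen O8.

B: And on the other side of O8?

A: C7, an imine carbon with a methyl group and an imine nitrogen that bears a hydrogen. The chain runs C1, N4, C6, O8, C7.

B: What does the product demand?

A: In `[H]/N=[C:7](/C)[CH2:1][NH:4][C:6](O)=[O:8]` the methylene carbon is attached to the imine carbon: C1-C7 forms. The link to the bridging oxygen goes: C7-O8 breaks. C6-O8 rises to a double bond, and N4-C6 drops to a single bond. The formal charges are gone, and the imidoyl group has moved from oxygen to carbon.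

B: So the two ends of that chain meet. What shape does that give the saddle point?

A: At the saddle point the reacting atoms form a ring of five atoms. The saddle point and the minima on both sides were optimised at B3LYP-D3(BJ)/def2-SVP; each other level is a single point on those structures.

B: Then the open questions are these. How high is the climb, and how does the number move when the level changes? State the convention before any number.

A: Here barriers are counted from the minimum at the reactant end of the path; unless something else is named they are given in electronic energy, in the gas phase, at B3LYP-D3(BJ)/def2-SVP.

B: Give me the shifts, then the barriers.

A: As for the second level, in electronic energy in the gas phase, the change from B3LYP-D3(BJ)/def2-SVP to M06-2X/def2-TZVP//B3LYP-D3(BJ)/def2-SVP lowers the barrier, counted from the minimum at the reactant end of the path, by 1.2 kcal/mol.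

B: And the third level?

A: There, in electronic energy in the gas phase, the change from B3LYP-D3(BJ)/def2-SVP to ωB97M-V/def2-TZVP//B3LYP-D3(BJ)/def2-SVP lowers the barrier, counted from the minimum at the reactant end of the path, by 2.2 kcal/mol.

B: Now the barriers themselves, in that order of levels.

A: The calculation finds that, keeping the structures of the saddle point and of the minima on both sides as B3LYP-D3(BJ)/def2-SVP gave them, the barrier in electronic energy above the minimum at the reactant end of the path in the gas phase is 12.5 kcal/mol at B3LYP-D3(BJ)/def2-SVP, 11.3 kcal/mol at M06-2X/def2-TZVP and 10.3 kcal/mol at ωB97M-V/def2-TZVP.

B: What about the energy between the two end minima? Start with the geometry's own level.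

A: The calculation gives a reaction energy in electronic energy between the minima at the two ends of the path at B3LYP-D3(BJ)/def2-SVP in the gas phase that comes to -73.0 kcal/mol.

B: Next level.

A: It gives a reaction energy in electronic energy between the minima at the two ends of the path at M06-2X/def2-TZVP//B3LYP-D3(BJ)/def2-SVP in the gas phase that comes to -76.1 kcal/mol.

B: And the remaining one?

A: The calculation gives a reaction energy in electronic energy between the minima at the two ends of the path at ωB97M-V/def2-TZVP//B3LYP-D3(BJ)/def2-SVP in the gas phase that comes to -79.0 kcal/mol.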